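Question: how does the rearrangement of `FC(F)(F)/[CH:8]=[CH:5]\[CH2:1][O:2][CH:6]=[CH2:9]` to `FC(F)(F)[C@H:8]([CH2:9][CH:6]=[O:2])[CH:5]=[CH2:1]` run along its path through a boat-shaped ring of six reacting atoms, and how high is its barrier?

Begin with what the drawing shows. The reactant is an ether. On one side of O2 stands the methylene carbon C1, which is joined to C5, and C5 is drawn with a double bond to C8. The trifluoromethyl group sits on C8. On the other side of O2 stands C6, drawn with a double bond to the methylene end C9. In the product C9-C8 is a new bond and O2-C1 is lost. C6-O2 rises to a double bond, so C6 ends as an aldehyde carbon. C1-C5 rises to a double bond as well, whereas C9-C6 drops to a single bond and C5-C8 drops to a single bond. C8, which carries the trifluoromethyl group, becomes a stereocentre. The six labelled atoms make up the ring at the transition state, and its shape is a boat.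

What would one expect from these structures alone? The forecaster reasoned that a boat should cost more than a chair, on account of eclipsing and, mistakenly, of the closer approach of the terminal atoms; it is the central atoms, C5 and C6, that come closer in a boat. It thought that the trifluoromethyl group would steady the allyl part electronically, and that in the boat it would also be pushed toward the vinyl ether part at some cost. On the sequence, the forecaster argued that the allyl-oxygen bond is weak and should therefore give way ahead of the carbon-carbon bond. It reasoned that the acceptor character of C8 would pull the new bond forward somewhat, but that the cleavage would still lead. The forecaster pictured both changes as partly advanced at the saddle point, so the saddle point should sit in the middle of the path. It expected no intermediate and no plateau on the way.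

Now the path itself, with its conventions stated once: the level is B3LYP-D3(BJ)/def2-SVP in the gas phase and the energies are given in electronic energy, unless something else is named; a barrier is counted from the minimum at the reactant end of the path; bond orders are Wiberg bond orders in the IAO basis and charges are IAO charges.

Look at the distance between the two carbon ends and at the ether bond near the start of the stretch: 3% into the stretch of the path in which the bonds change, the electronic energy at B3LYP-D3(BJ)/def2-SVP in the gas phase stands at 19.7 kcal/mol above the minimum at the reactant end of the path; C9-C8 is 2.73 Å long (bond order 0.04), O2-C1 is 1.49 Å long (0.87).

The next thing to watch is the same pair of bonds at the top of the profile. There, 40% into that stretch the energy stands at 33.6 kcal/mol; C9-C8 is 2.41 Å long (bond order 0.29), O2-C1 is 1.92 Å long (0.42). As to its place, the transition state comes at 40% of the stretch of the path in which the bonds change. The blind forecast that the transition state would be central holds: judged by how far the bond changes have come, the transition state is central.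

How are the two bonds ordered? O2-C1 reaches half of its change at 36% of the stretch of the path in which the bonds change, whereas C9-C8 reaches half of its change at 55% of that stretch. Concerning the sequence, the blind forecast that O2-C1 would change before C9-C8 along the path holds: along the path C9-C8 lags behind O2-C1. On the number of stages, the forecast that the path would run in one stage holds: the path has a single stage.

What remains is the height. The calculation gives a 33.6 kcal/mol barrier in electronic energy above the minimum at the reactant end of the path at B3LYP-D3(BJ)/def2-SVP in the gas phase. A single-point energy on the same geometry yields a 39.9 kcal/mol barrier in electronic energy above the minimum at the reactant end of the path at ωB97M-V/def2-TZVP//B3LYP-D3(BJ)/def2-SVP in the gas phase. For the height of the path's own barrier, the blind forecast of 34.0 kcal/mol for the barrier in electronic energy above the minimum at the reactant end of the path at B3LYP-D3(BJ)/def2-SVP in the gas phase lies 0.4 kcal/mol over the calculated value and counts as a hit.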